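Start with the azide, `[N-:2]=[N+:1]=[N:7]c1ccccc1Cl`. Its chain of three nitrogens runs N7, N1, N2. N7 carries a benzene ring, N1 in the middle bears a formal positive charge, and the terminal N2 bears a formal negative charge. The benzene ring holds a chlorine on the carbon next to the one bonded to N7.

The alkyne, `[CH:6]#[C:5]COC(F)(F)F`, has its triple bond between C5 and C6. C6 carries a hydrogen. C5 carries a methylene group, and that methylene group is bonded to an oxygen that bears a trifluoromethyl group.

With its labels, the reaction as drawn is `Clc1ccccc1[N:7]=[N+:1]=[N-:2].FC(F)(F)OC[C:5]#[CH:6]>>FC(F)(F)OC[c:5]1[n:2][n:1][n:7](-c2ccccc2Cl)[cH:6]1`.

The step drawn here, read from left to right, is a 1,3-dipolar cycloaddition of an azide to an alkyne.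

Two bonds form: N7-C6 and N2-C5. The product holds a five-membered ring of three nitrogens and two carbons. In that ring N7 keeps the benzene ring, C6 keeps its hydrogen and C5 keeps the methylene group.

For what comes next, here the level is B3LYP-D3(BJ)/def2-SVP in the gas phase, energies are told in electronic energy and a barrier is measured from the complex of the two partners, save where something else is named. For the bonds, the charges are IAO charges and the bond orders are of Wiberg's kind, in the IAO basis.

The two pairs of atoms to follow are N7 with C6 and N2 with C5. In the calculation, once 24% of the stretch of the path in which the bonds change lies behind, the electronic energy at B3LYP-D3(BJ)/def2-SVP in the gas phase has come to 17.6 kcal/mol above the complex of the two partners; N7-C6 measures 2.24 Å (bond order 0.21), N2-C5 measures 2.28 Å (0.20).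

Where along that stretch does the transition state lie? The transition state lies at 32% of the stretch of the path in which the bonds change.

How high does the path stand at that point? The calculation arrives at a barrier of 18.2 kcal/mol above the complex of the two partners, in electronic energy at B3LYP-D3(BJ)/def2-SVP in the gas phase. Beside it stands a barrier of 21.3 kcal/mol above the complex of the two partners, in electronic energy at ωB97M-V/def2-TZVP//B3LYP-D3(BJ)/def2-SVP in the gas phase.

Read from the bonds, is this transition state early or late? Early or late is judged here by the bond orders: on average the two forming bonds have come 22% of their way at the transition state (early under 40%, late over 60%), which makes it early; the place on the way, in per cent of the stretch, is a second measure.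

At the transition state, which of N7-C6 and N2-C5 has come further? At the transition state, N7-C6 and N2-C5 are about equally far along.

Over the whole path, do N2-C5 and N7-C6 change together or one after the other? Along the path N2-C5 and N7-C6 change together. The path runs in one stage.

At what point of the stretch is each of the two bonds half changed? N7-C6 is half changed at 57% of the stretch of the path in which the bonds change, and N2-C5 is half changed at 56% of that stretch.

The lengths of N7-C6 and N2-C5 now come up once more. Along the computed path, once 77% of the stretch of the path in which the bonds change lies behind, the electronic energy at B3LYP-D3(BJ)/def2-SVP in the gas phase has come to 17.6 kcal/mol below the complex of the two partners; N7-C6 measures 1.68 Å (bond order 0.92), N2-C5 measures 1.62 Å (0.98).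

From the point at 77% of that stretch the energy has 49.9 kcal/mol yet to fall to the minimum at the product end of the path. The step as drawn has a -67.5 kcal/mol reaction energy between the minima at the two ends of the path, in electronic energy at B3LYP-D3(BJ)/def2-SVP in the gas phase.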